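`[BH3-:4][NH3+:3].N#Cc1cccc([C:9](C2CC2)=[O:6])c1>>[BH2:4][NH2:3].N#Cc1cccc([C@@H:9](C2CC2)[OH:6])c1`

`[BH3-:4][NH3+:3].C1COC([C:9](C2CC2)=[O:6])O1>>[BH2:4][NH2:3].C1COC([C@@H:9](C2CC2)[OH:6])O1`

The pair shown is made of two reactions of a single class: from left to right as drawn, a transfer of two hydrogens from an amine borane to a carbonyl group each time.

Both reactions draw on the same amine borane, `[BH3-:4][NH3+:3]`, and in both the ketone has a cyclopropyl ring on its carbonyl carbon C9. The left-hand side of each reaction holds two molecules: the amine borane, with a formal minus charge on B4 and a formal plus charge on N3, and the ketone. The right-hand side also holds two molecules: the boron-nitrogen compound, in which B4 and N3 carry no formal charge, and an alcohol, with a hydroxyl group on C9. Two bonds form, H4-C9 and H3-O6. Two bonds break, B4-H4 and H3-N3. C9-O6 drops to a single bond.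

The one group that is changed is the group on C9. In the 3-cyanophenyl member it is a benzene ring joined to C9 through one ring carbon, and its cyano group stands meta to that carbon, with the cyano carbon four bonds from C9. In the 1,3-dioxolan-2-yl member it is a five-membered ring of three carbons and two oxygens, joined to C9 through the ring carbon between the two oxygens, and each of those oxygens is two bonds from C9. On both sides of each reaction, the group stands directly on C9, an atom whose bonds change.

A difference of 1.0 kcal/mol or less is too close to call; above that, the lower reaction energy is the more negative or less positive one; the structures of reactants and products were optimised once, at B3LYP-D3(BJ)/def2-SVP, and their harmonic frequencies come from that level too; only the kind of energy changes; level and medium stay B3LYP-D3(BJ)/def2-SVP and the gas phase; both reaction energies are defined alike: the difference between the separate, relaxed molecules of the two sides, with the left-hand side subtracted; each free energy is that of ideal gases at 1 atm and 298.15 K.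

In electronic energy, -14.2 kcal/mol is computed as the reaction energy of the 3-cyanophenyl member, -21.4 kcal/mol as that of the 1,3-dioxolan-2-yl member: the 1,3-dioxolan-2-yl member is lower in reaction energy by 7.2 kcal/mol.

The reaction energies in free energy are -12.9 kcal/mol (the 3-cyanophenyl member) and -19.4 kcal/mol (the 1,3-dioxolan-2-yl member); the difference comes to 6.5 kcal/mol, and the lower value belongs to the 1,3-dioxolan-2-yl member.

The difference, the 1,3-dioxolan-2-yl member's reaction energy less the 3-cyanophenyl member's, is itself a reaction energy: that of a formal exchange, the 1,3-dioxolan-2-yl member's reaction run forwards and the 3-cyanophenyl member's run backwards.

The shifts from electronic energy to free energy are +1.3 kcal/mol (the 3-cyanophenyl member) and +2.0 kcal/mol (the 1,3-dioxolan-2-yl member); that takes the difference from -7.2 kcal/mol to -6.5 kcal/mol: a change of 0.7 kcal/mol.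

Within the class (271 counted pairs from 249 reactions), the median sizes are 2.0 kcal/mol for the shift of a reaction energy and 0.4 kcal/mol for the change of a difference; in eight pairs out of ten the change stays at 0.8 kcal/mol or less; of 198 pairs with a lower member in electronic energy, that member is still the lower in free energy in 184, the other one in none, and the call is too close in 14; this pair is part of that count.

For a pair of the class that was not counted, take the difference as it stands in electronic energy and use that value in free energy: eight pairs out of ten stay within 0.8 kcal/mol; the ranking is kept in 184 of 198 ranked pairs; single reaction energies are shifted at least twice as much, 2.0 kcal/mol against 0.4 kcal/mol in the median; agreement between the two settings is counted; the accuracy of the harmonic treatment is a separate matter.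

Held against that rule, this pair's difference changes by 0.7 kcal/mol, within the rule's 0.8 kcal/mol; and the 1,3-dioxolan-2-yl member keeps the lower reaction energy from electronic energy to free energy.

How often such an estimate holds was counted on some computed cases of the class; for further cases it may hold less often.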